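Bonds to make and break in `C/[N:5]=[N+:8](\C)[N-:9]c1ccc(F)cc1.Br[C:2]#[CH:7]>>C[N:5]1[N:8](C)[N:9](c2ccc(F)cc2)[C:2](Br)=[CH:7]1`: N5-C7 forms, N9-C2 forms, N5-N8 drops to a single bond, and C7-C2 drops from triple to double. As drawn, from left to right, this step is a 1,3-dipolar cycloaddition of an azimine to an alkyne.

Left side, for later me: two molecules. The azimine `C/[N:5]=[N+:8](\C)[N-:9]c1ccc(F)cc1` is an open chain of three nitrogens, N5, N8 and N9. N5 is the end carrying a methyl group, and it has its double bond to N8. N8 stands in the middle, carries the second methyl group and has the formal positive charge. N9 is the other end, with the formal negative charge and a phenyl ring whose para position bears fluorine. The alkyne `[CH:7]#[C:2]Br` is bromoacetylene: C2 carries the bromine, C7 carries the one hydrogen.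

Right side: one molecule, `C[N:5]1[CH:7]=[C:2](Br)[N:9](c2ccc(F)cc2)[N:8]1C`, neutral, with no formal charges left. Every atom of both reactants is in it, and nothing leaves. Its ring has five atoms, three nitrogens and two carbons. The pairing of the ends is worth writing down: N5 is joined to the hydrogen-bearing C7, and N9 to the bromine-bearing C2. Each of the three ring nitrogens has three single bonds. The one double bond of the ring lies between the two carbons. The bromine on C2 stands next to the fluorophenyl-bearing N9, and the hydrogen on C7 stands next to the methyl-bearing N5.

Reaction energies are differences between the separate, relaxed molecules of the two sides; both levels are run on one set of geometries, from B3LYP-D3(BJ)/def2-SVP; all energies are electronic energies in the gas phase. This step's reaction energy reads -57.5 kcal/mol at B3LYP-D3(BJ)/def2-SVP and -50.2 kcal/mol at B3LYP-D3(BJ)/def2-TZVP: a shift of +7.3 kcal/mol. Over 413 counted steps of this class, the median shift is +9.5 kcal/mol, with eight of ten between +7.8 kcal/mol and +11.4 kcal/mol; among those counted, this step lies under that span. On a further step of the class, its reaction energy at B3LYP-D3(BJ)/def2-SVP plus 9.5 kcal/mol stands for the one at B3LYP-D3(BJ)/def2-TZVP, give or take 1.9 kcal/mol (how far the span above reaches from its median); such a margin covers the move from one level to the other and says nothing of the error left at the second. Applied to this step, the rule turns -57.5 kcal/mol into -48.0 kcal/mol (plus 9.5 kcal/mol); the value computed at B3LYP-D3(BJ)/def2-TZVP is -50.2 kcal/mol; the difference, 2.2 kcal/mol, is outside the margin.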